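Here is a carbamate that carries an ethyl group and a methyl group on its nitrogen and a methoxy group on its carbonyl carbon: `C[O:8][C:9](=O)[N:1](C)[CH2:7]C>>C[O:8][CH2:7]C.C[N:1]=[C:9]=O`. The steps of its class are taken from two public data sets and computed anew: those in which the same pattern of bonds between the same elements forms, breaks and changes in order.

Now go through the reacting atoms one by one, as you see them drawn. What sits on N1? Three carbons: a methyl group, the carbonyl carbon C9, and C7, the methylene end of the ethyl group. And what does C7 bear? Two hydrogens and a methyl group, beside its bond to N1. C9 bears a doubly bonded oxygen, N1 and O8. O8 is the oxygen of the methoxy group, bonded to C9 on one side and to a methyl carbon on the other.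

Which bonds change? Read across the arrow and you find four. C7-N1 breaks. C9-O8 breaks. C7-O8 forms. N1-C9 rises to a double bond. The doubly bonded oxygen on C9 stays as it is, and you will find no bond to hydrogen among those that change.

What is new on the right-hand side? You now have two molecules. The new bond C7-O8 gives an ether, `C[CH2:7][O:8]C`, in which O8 bears the ethyl group and its methyl group. The other molecule is methyl isocyanate, `C[N:1]=[C:9]=O`, in which C9 bears two double bonds, one to N1 and one to its oxygen.

And the saddle point? There the reacting atoms C7, N1, C9 and O8 form a ring of four atoms.

Electronic energies in the gas phase, barriers from the minimum at the reactant end of the path; both levels on geometries from B3LYP-D3(BJ)/def2-SVP. 88.9 kcal/mol at B3LYP/def2-SVP, 88.5 kcal/mol at B3LYP-D3(BJ)/def2-SVP: this step's barrier moves by -0.4 kcal/mol between the two. The 143 steps of its class computed alike show -0.3 kcal/mol in the median for that change, eight of ten between -1.0 kcal/mol and +0.3 kcal/mol: this step lies inside that span. A small median move, -0.3 kcal/mol: what counts on a next step of this class computed alike is the allowance, 0.7 kcal/mol around the barrier at B3LYP/def2-SVP with the median added: it held in eight of ten or more of these steps. For this step too the sum came within the allowance: 88.6 kcal/mol, 0.1 kcal/mol from its barrier at B3LYP-D3(BJ)/def2-SVP; without the median added the miss is 0.4 kcal/mol; this step is itself among the 143 steps counted.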